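Notes for later, on a four-atom exchange. The forecaster could see the structures, the list of bonds that change, the level, the medium and the question. It could see no number from the calculation, so every length and energy it named had to come from the drawing alone.

The reaction as drawn: `C=[N:1][C:2]#N.N[C:8]#[N:6]>>C=[N:1]/[C:8](N)=[N:6]\[C:2]#N`. Partner A is `[N:6]#[C:8]N`, which bears N6 and C8, and partner B is `C=[N:1][C:2]#N`, which bears N1 and C2. Reading the labels off, C8 bears the amino group in partner A and is triple-bonded to N6. In partner B, N1 is double-bonded to the methylene end and single-bonded to C2, the carbon of a cyano group. Two bonds form, C8-N1 and N6-C2, and one breaks, N1-C2. C8-N6, triple in partner A, is drawn double in the product. As drawn, the cyano group moves from N1 to N6, while C8 keeps its amino group and N1 keeps its methylene end.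

The forecaster pictured a single exchange across a ring of the four atoms N1, C8, N6 and C2. It reasoned that N1 would attack C8 while N6 would capture C2. The forecaster argued that the nucleophiles would be nitrogen lone pairs on neutral partners. It thought the cyano carbon would have to be transferred and not released. The forecaster concluded that a four-centre exchange of this kind would be costly and guessed one figure for the barrier. It expected the bond changes to be synchronous, with the saddle point sitting midway along the path. On such a path both C8-N1 and N1-C2 should be stretched at the saddle point, and the forecaster guessed a length for each.

Now the calculation. What follows is electronic energy at ωB97M-V/def2-TZVP on geometries from B3LYP-D3(BJ)/def2-SVP in the gas phase wherever nothing else is named, with each barrier counted from the complex of the two partners. The path runs in one stage. The step costs a barrier of 59.1 kcal/mol in electronic energy above the complex of the two partners at ωB97M-V/def2-TZVP//B3LYP-D3(BJ)/def2-SVP in the gas phase. The blind forecast of 35.0 kcal/mol for the barrier in electronic energy above the complex of the two partners at ωB97M-V/def2-TZVP//B3LYP-D3(BJ)/def2-SVP in the gas phase was 24.1 kcal/mol too low. Over the whole step the calculation gives a -21.7 kcal/mol reaction energy in electronic energy between the minima at the two ends of the path at ωB97M-V/def2-TZVP//B3LYP-D3(BJ)/def2-SVP in the gas phase.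

On to the geometry, one bond at a time. For the new bond to C8, the optimised structure has C8-N1 measuring 1.49 Å at the transition state against C8-N1 measuring 1.40 Å at the product end of the path. The blind forecast of 1.85 Å for C8-N1 at the transition state was 0.36 Å too long. The breaking bond goes from N1-C2 measuring 1.34 Å at the reactant end of the path to N1-C2 measuring 1.45 Å at the transition state. The forecast of 1.75 Å for N1-C2 was 0.30 Å too long. The remaining new bond has N6-C2 measuring 1.96 Å against N6-C2 measuring 1.32 Å at the product end of the path.

Next, the electrons. Charges are IAO charges and bond orders are Wiberg bond orders in the IAO basis, at B3LYP-D3(BJ)/def2-SVP. The saddle point shows a bond order of 0.84 for C8-N1 at the transition state, a bond order of 0.38 for N6-C2 and a bond order of 0.92 for N1-C2. The old nitrile of partner A stands at a bond order of 1.90 for C8-N6. Two atoms are worth a look for charge. Compare N1 with a charge of -0.24 e at the reactant end of the path with N1 with a charge of -0.02 e at the transition state. The other end of that new bond goes from C8 with a charge of 0.21 e at the reactant end of the path to C8 with a charge of 0.28 e at the transition state. Between the molecules, partner A has taken up 0.10 e of charge at the transition state, and partner B has given up 0.10 e of charge at the transition state.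

Then the motion across the saddle. The structure has a single imaginary frequency of 306i cm-1. In that motion, N6-C2 makes up 89% of the stretching of the three forming and breaking bonds in the imaginary mode, while C8-N1 makes up 5% of the stretching of the three forming and breaking bonds in the imaginary mode and N1-C2 makes up 6% of the stretching of the three forming and breaking bonds in the imaginary mode.

How far has each bond come? C8-N1 stands at 78% of its change in bond order at the transition state, N6-C2 stands at 30% of its change in bond order, and N1-C2 stands at 24% of its change in bond order. On average the three forming and breaking bonds stand at 44% of their change in bond order. At the transition state, C8-N1 is further along than N6-C2, and at the transition state, N1-C2 is less advanced than C8-N1. For the sequence, along the path C8-N1 changes before N6-C2, and along the path N1-C2 lags behind C8-N1. The blind forecast that the bond changes would be synchronous does not hold. The blind forecast that the transition state would be central holds: the saddle point is central.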